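Two aryl groups stand at the ends of this molecule, a benzene ring with a cyano group para to its link and a plain phenyl ring: `N#Cc1ccc([C:4](=[O:1])[N-:2][N+:6]#[C:8]c2ccccc2)cc1>>N#Cc1ccc(-[c:4]2[o:1][c:8](-c3ccccc3)[n:6][n:2]2)cc1`. As drawn, from left to right, this step is a ring closure of an N-acyl nitrile imine to a 1,3,4-oxadiazole.

The ring carrying the cyano group is attached to C4, the carbonyl carbon, whose double bond goes to O1. The third neighbour of C4 is N2, which carries the formal negative charge. N2 is joined to N6, which carries the formal positive charge, and N6 is joined by a triple bond to C8. The plain phenyl ring is attached to C8. Read along the chain, the reacting atoms run O1, C4, N2, N6, C8: five atoms, with O1 at one end and C8 at the other. The two charges sit on neighbouring atoms and cancel, so the molecule is neutral overall. None of these five atoms carries a hydrogen. The cyano group takes no part in the change: its carbon and nitrogen are unlabelled and stand the same on both sides.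

The two ends of the chain join: C8-O1 forms, the one new bond of the step. No bond breaks. C4-O1 drops to a single bond. N2-C4 rises to a double bond. C8-N6, drawn as a triple bond, drops to a double bond. The new ring has five members: one oxygen, two nitrogens side by side and two carbons. Neither formal charge remains. O1 now bridges C4 and C8, C4 bears the ring with the cyano group, and C8 bears the plain phenyl ring.

The geometries come from B3LYP-D3(BJ)/def2-SVP; the barriers, electronic energies in the gas phase, count from the reactant at its lowest located minimum. Between B3LYP/def2-SVP and B3LYP-D3(BJ)/def2-SVP this step's barrier moves by -1.2 kcal/mol: from 8.0 kcal/mol to 6.8 kcal/mol. Its class, 44 steps computed alike, has a median of -1.2 kcal/mol for that change, with eight of ten from -1.3 kcal/mol to -0.9 kcal/mol: this step lies inside that span. For a next step of this class computed alike: add the class's median to the barrier at B3LYP/def2-SVP and allow for 0.3 kcal/mol: so near the sum came to the barrier at B3LYP-D3(BJ)/def2-SVP in eight of ten or more of these steps. For this step too the sum came within the allowance: 6.8 kcal/mol, 0.0 kcal/mol from its barrier at B3LYP-D3(BJ)/def2-SVP.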